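`C#[C:8][C:4](O)(C=C)[C-:1]=[NH2+:3]`

The two structures differ in one group: C4 carries a hydroxy group in `C#[C:8][C:4](O)([C-:1]=[NH2+:3])C=C` and a hydrogen in `C#[C:8][CH:4]([C-:1]=[NH2+:3])C=C`. Everything else is shared. In both, C8, the inner carbon of the alkyne, moves from C4 to the neighbouring carbon C1. C1-C8 forms, C4-C8 breaks, C1-N3 drops to a single bond and C1-C4 rises to a double bond. At the transition state, C1, C4 and C8 make up a ring of three atoms, and C1-N3 lies outside it. The changed group therefore sits directly on an atom that loses a bond.

What does this one group do to the barrier? Unless something else is named, an energy here is an electronic energy at ωB97M-V/def2-TZVP on geometries from B3LYP-D3(BJ)/def2-SVP in the gas phase, and a barrier is counted from the minimum at the reactant end of the path. For the shift of C8, going from the hydrogen member to the hydroxy member lowers the barrier in electronic energy above the minimum at the reactant end of the path at ωB97M-V/def2-TZVP//B3LYP-D3(BJ)/def2-SVP in the gas phase by 1.8 kcal/mol, from 33.7 kcal/mol to 31.9 kcal/mol. Beside these values stands a barrier of 26.1 kcal/mol in electronic energy above the minimum at the reactant end of the path at B3LYP-D3(BJ)/def2-SVP in the gas phase for the hydroxy member. Next to it comes a barrier of 26.0 kcal/mol in electronic energy above the minimum at the reactant end of the path at B3LYP-D3(BJ)/def2-SVP in the gas phase for the hydrogen member.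

What does each transition state look like? By bond order is meant the Wiberg bond order in the IAO basis, by charge the IAO charge, at B3LYP-D3(BJ)/def2-SVP. The bond to ask about at the changed atom is C4-C8. How does it stand beside the new bond C1-C8? C1-C8 is further along than C4-C8 at the transition state of the hydroxy member, and C1-C8 is further along than C4-C8 at the transition state of the hydrogen member.

How far have the two bonds come on the whole? The mean share of their change in bond order that the two forming and breaking bonds have made at the transition state of the hydrogen member, 47%, and that at the transition state of the hydroxy member, 45%, are about the same. And how evenly do they change? The synchronicity at the transition state of the hydrogen member, 0.60, is smaller than that at the transition state of the hydroxy member, 0.74. Where on the path does the saddle point stand? The transition state is central in both members.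

Where does each step end? Both products are open-chain enamines with the alkyne now on C1. The reaction energy in electronic energy between the minima at the two ends of the path at ωB97M-V/def2-TZVP//B3LYP-D3(BJ)/def2-SVP in the gas phase for the hydroxy member, -37.4 kcal/mol, is higher than that for the hydrogen member, -38.9 kcal/mol.

That leaves the charges on the two carbons between which C8 travels. C4 bears the changed group, and there the charge on C4 at the transition state of the hydroxy member, 0.26 e, is more positive than that at the transition state of the hydrogen member, -0.10 e. The atom that receives C8 is C1, and there the charge on C1 at the transition state of the hydroxy member, -0.15 e, is more negative than that at the transition state of the hydrogen member, -0.07 e.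

Does the charge on C1 go along with the barrier here?

In this pair the lower barrier in electronic energy above the minimum at the reactant end of the path at ωB97M-V/def2-TZVP//B3LYP-D3(BJ)/def2-SVP in the gas phase goes with the more negative charge on C1 at the transition state.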